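What can be read off the drawings alone? The acid `C[C:8](=[O:7])O` carries a methyl group and a hydroxyl group on C8, and C8 is double-bonded to O7. The amidine `[H]/[N:5]=[C:9](/C)N` carries a methyl group and an amino group on C9, and C9 is double-bonded to N5, which bears one hydrogen. In the product `C[C@:9]1(N)[NH:5][C@:8](C)(O)[O:7]1` the four labelled atoms make up a four-membered ring. Two new bonds are needed for that: C8-N5 forms and O7-C9 forms. C8-O7 drops to a single bond, and C9-N5 drops to a single bond.

What would one expect from these drawings, with no number at hand? The forecaster reasoned that two double bonds joining side by side would not make both new bonds at once. It reasoned that the lone pair on N5 should be a good nucleophile, pushed by the amino group on C9, and that C8 should be the electrophile of the acid. The attack of N5 on C8 was therefore expected to come first, with O7 expected to swing onto C9 only afterwards. The forecaster pictured an attack stage and a closure stage on either side of one saddle point. The forecaster judged that a four-membered ring bought with both double bonds should be costly, and that the transition state should therefore lie late. With no relay to help, the barrier was expected to be high.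

Each of these claims needs its own number. Two conventions have to be fixed beforehand. For the energies, the level is B3LYP-D3(BJ)/def2-SVP in the gas phase and the energies are given in electronic energy, unless something else is named; a barrier is counted from the complex of the two partners. For the bonds, charges are IAO charges and bond orders are Wiberg bond orders in the IAO basis.

Where do the four atoms stand at the start of the stretch, and what has been paid there? The calculation gives that at 1% of the stretch of the path in which the bonds change the electronic energy at B3LYP-D3(BJ)/def2-SVP in the gas phase is 14.4 kcal/mol above the complex of the two partners, with C8-N5 at 2.25 Å (bond order 0.10), O7-C9 at 2.66 Å (0.00).

The next thing to check is the two new contacts in the middle of the stretch, each against its own bond order. There, at 51% of that stretch the energy is 42.7 kcal/mol, with C8-N5 at 1.61 Å (bond order 0.71), O7-C9 at 2.24 Å (0.10).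

Which of the two bonds is the one that moves ahead of the other? On the sequence, the blind forecast that C8-N5 would change before O7-C9 along the path holds: along the path C8-N5 changes before O7-C9.

Does that sequence split the path into parts? On the shape of the path, the forecast that the path would run in two stages does not hold: the path has a single stage.

Where on this stretch does the saddle point sit? According to the calculation, the transition state lies at 57% of the stretch of the path in which the bonds change. As for its position, the blind forecast that the transition state would be late does not hold: judged by how far the bond changes have come, the transition state is central.

How high is the top? The calculation gives a barrier of 43.3 kcal/mol in electronic energy above the complex of the two partners at B3LYP-D3(BJ)/def2-SVP in the gas phase. On the same geometries the second method gives a barrier of 41.5 kcal/mol in electronic energy above the complex of the two partners at ωB97M-V/def2-TZVP//B3LYP-D3(BJ)/def2-SVP in the gas phase. As for the height, the blind forecast of 37.0 kcal/mol for the barrier in electronic energy above the complex of the two partners at B3LYP-D3(BJ)/def2-SVP in the gas phase came out 6.3 kcal/mol too low.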